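Which bonds change in `C[B@@H-:1](C1OCCO1)[N+:4](C)=[CH2:3]>>C[B:1](C1OCCO1)[N:4](C)[CH3:3]`, and how high is the barrier of this step? H1-C3 has to form and B1-H1 has to break. As drawn, from left to right, this step is a hydride shift from boron to carbon in the Lewis adduct of a borane and an imine. The step starts from the Lewis adduct of the borane and the imine, and the B-N bond stays; the saddle point and the path are computed here for that adduct alone, in the gas phase. The reactant has a formal negative charge on B1 and a formal positive charge on N4, and it is neutral overall. B1 has four neighbours: H1, N4, a methyl group and a ring carbon. That ring carbon lies between the two oxygens of a five-membered ring of three carbons and two oxygens. N4 has three neighbours: B1, a methyl group and C3, which is joined to it by a double bond. C3 is a methylene end, with two hydrogens of its own. In the product C3 bears the former H1 and is a second methyl group on N4, and C3-N4 drops to a single bond. B1 has three neighbours and no formal charge, and N4 has no formal charge. Both barriers count from the reactant at its lowest located minimum, at B3LYP-D3(BJ)/def2-SVP in the gas phase, with geometries and harmonic frequencies of that level; in this class one molecule passes through the saddle point. A barrier with zero-point energy is the electronic barrier plus the change in the energy that vibrations retain at absolute zero. This step's barrier is 32.2 kcal/mol in electronic energy and 30.7 kcal/mol with zero-point energy: a correction of -1.5 kcal/mol. With 108 of the class's steps counted the median correction is -1.4 kcal/mol; four in five range from -1.7 kcal/mol to -0.9 kcal/mol; the step told here lies inside that range. Taking 1.4 kcal/mol off the electronic barrier of each of these steps gave the one with zero-point energy to within 0.5 kcal/mol in at least four cases in five: the margin to keep. What the median correction gives here, 30.8 kcal/mol, misses the computed 30.7 kcal/mol by 0.1 kcal/mol: inside the margin.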